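Notes on one step, so I can find my way back to it: `C(c1c(=O)nc2n(cc(Br)cc2)c1)c1cccc(Oc2n[c:8]([Cl:9])c(Cl)cc2Cl)c1.C[S-:5]>>C[S:5][c:8]1nc(c(Cl)cc1Cl)Oc1cc(ccc1)Cc1cn2cc(ccc2nc1=O)Br.[Cl-:9]`.

The forecaster reasoned that C8 should be strongly activated. It argued that the ring nitrogen next to C8 could carry negative charge. The drawing shows an attack by an anionic nucleophile on an aromatic carbon that bears a halogen.

Reading the drawing: the ring with the three chlorines has six atoms, one of them nitrogen. An ether oxygen links that ring to a benzene ring, and a methylene group joins the benzene ring to the fused bicyclic unit that bears the bromine. In the substrate, C8 sits next to the ring nitrogen and bears Cl9. In the product, C8 bears S5. C8-S5 forms and C8-Cl9 breaks.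

Back to the forecaster's thinking. It expected the neighbouring chlorine to add an inductive pull. The forecaster argued that the second ring chlorine and the aryloxy group should make the ring still more electron-poor. The forecaster judged chloride to be a good leaving group. It expected sulfur to form a fairly weak bond to a ring carbon.

For the height, the forecaster weighed two effects. It reasoned that a soft thiolate, which it mistakenly took to be charge-delocalised (the charge sits on sulfur), would be much less aggressive than an alkoxide. The thiolate was expected to hold onto ring hydrogens and the partly cationic bicyclic unit. That stabilised contact should raise the barrier somewhat. The heavily activated ring should lower it again.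

For the geometry, the forecaster reasoned that the ring must begin to shed chloride once sulfur has largely bonded. It expected C8-Cl9 to be noticeably stretched at the transition state. C8-S5 was expected to stand somewhat beyond its final value there.

Now the numbers. OrbMol v2 (a neural network potential) gave both geometries and energies. For the energies, barriers count from the complex of the two partners, as gas-phase electronic energy.

The energy balance of the whole step is a reaction energy that comes to -41.1 kcal/mol between the minima at either end, where the products lie together as one complex. For the height, the computation gives a barrier of 9.4 kcal/mol. The blind guess of 14.0 kcal/mol for the barrier lies 4.6 kcal/mol over the calculated value. The barrier counts from one arrangement and conformer of the partners, and a lower one is not ruled out.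

Next, the two changing bonds. Here charges and Wiberg bond orders were computed with GFN2-xTB. The saddle point carries a C8-S5 bond order of 0.36 in the transition structure and a C8-Cl9 bond order of 0.92.

On the sulfur side, the product shows C8-S5 measuring 1.76 Å at the product end of the path. The computed saddle point has C8-S5 of length 2.46 Å at the transition state. The guess of 2.20 Å for C8-S5 is 0.26 Å shorter than the calculated value.

On the chlorine side, the reactant shows C8-Cl9 measuring 1.74 Å at the start of the path, and the saddle point has C8-Cl9 measuring 1.78 Å in the transition state. The forecast of 2.00 Å for C8-Cl9 is 0.22 Å longer than the calculated value. The potential was built to copy ωB97M-V/def2-TZVPD. The energy of the saddle point was lowered by three tenths of a kcal/mol, to match DFT on similar steps.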